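Student: What does it take to turn these two molecules into one ring?

Tutor: How far has each new bond come at the transition state, and how high is the climb to reach it? Begin with the drawing: `C1C[N+:2]([O-:7])=[CH:9]C1.C/[CH:1]=[N:8]/C>>C[C@@H:1]1[C@@H:9]2CCC[N:2]2[O:7][N:8]1C`. As drawn, from left to right, this step is a 1,3-dipolar cycloaddition of a nitrone to an imine. This way round is computed here as a rival to the other one; whether partners of these two kinds take it in an experiment is not said here.

Take the two molecules in turn: partner A is `[O-:7][N+:2]1=[CH:9]CCC1`, which bears N2, O7 and C9, and partner B is `C/[CH:1]=[N:8]/C`, which bears C1 and N8. In partner A, N2 stands in a five-membered ring, carries a formal positive charge and is double bonded to C9, while O7 carries a formal negative charge. C9 bears one hydrogen. In partner B, C1 and N8 are joined by a double bond, and each of these atoms bears a methyl group.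

Now compare the two sides of the arrow. Two bonds form, C9-C1 and O7-N8. C9-N2 drops to a single bond, and C1-N8 drops to a single bond as well. The new ring holds C1, C9, N2, O7 and N8, and it shares C9-N2 with the old ring.

What does the saddle point look like? This transition state is endo, and its reacting atoms form a ring of five atoms. The optimised structure has C9-C1 at 1.88 Å and O7-N8 at 2.12 Å at the transition state.

How far has each bond come? By bond order is meant the Wiberg bond order in the IAO basis, by charge the IAO charge, at B3LYP-D3(BJ)/def2-SVP. C9-C1 has covered 61% of the way to its product bond order at the transition state, and O7-N8 has covered 40% of the way to its product bond order. At the transition state, O7-N8 is less advanced than C9-C1. And the two drawn double bonds? They stand at a bond order of 1.18 for C9-N2 at the transition state and a bond order of 1.38 for C1-N8. Where on the path does this point lie? The transition state is central, and the path has a single stage.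

Does charge move between the partners? Partner A has given up 0.08 e of charge at the transition state, and partner B has taken up 0.08 e of charge at the transition state.

Now for the energies. Barriers are counted from the complex of the two partners; unless something else is named they are given in electronic energy with zero-point energy, in the gas phase, at ωB97M-V/def2-TZVP//B3LYP-D3(BJ)/def2-SVP. What does bending each partner cost? The calculation puts the first item at 22.6 kcal/mol of electronic energy to distort partner A into its transition-state shape at B3LYP-D3(BJ)/def2-SVP in the gas phase. Next comes 19.6 kcal/mol of electronic energy to distort partner B into its transition-state shape at B3LYP-D3(BJ)/def2-SVP in the gas phase. Against these stands an electronic interaction energy of -22.5 kcal/mol between the two distorted partners at the transition state at B3LYP-D3(BJ)/def2-SVP in the gas phase.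

How high is the climb, then? Over the complex, the step has a barrier of 33.4 kcal/mol in electronic energy with zero-point energy above the complex of the two partners at ωB97M-V/def2-TZVP//B3LYP-D3(BJ)/def2-SVP in the gas phase. And where does the step end? The path closes with a reaction energy of 10.5 kcal/mol in electronic energy with zero-point energy between the minima at the two ends of the path at ωB97M-V/def2-TZVP//B3LYP-D3(BJ)/def2-SVP in the gas phase.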